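`C=[C:8]([C:9](N)=O)[CH2:2][O:3]O`

With C9-O3 to be made and C9-C8 and C2-O3 to be broken in `C=[C:8]([C:9](N)=O)[CH2:2][O:3]O>>C=[C:8]=[CH2:2].N[C:9](=O)[O:3]O`, what gap separates the barrier of this step in two kinds of calculation, does the step go with its class, and what allowance belongs to a next step of that class? A carbon-oxygen bond forms, a carbon-carbon bond breaks, a carbon-oxygen bond breaks and a carbon-carbon single bond becomes a double bond: this step and the other members of its class, steps that start from one molecule, taken from two public data sets and computed anew, share this pattern of bonds. Membership goes by the changing bonds and by which of them share an atom, not by what else the molecule bears; the largest member has 10 non-hydrogen atoms.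

The reactant is a single molecule. C8 is an alkene carbon: it carries an unlabelled terminal methylene by a double bond and has single bonds to C2 and C9. C2 is a methylene carbon that bears the hydroperoxide group through O3. C9 is the carbonyl carbon of a primary amide and bears the amino group and the carbonyl oxygen. C9-O3 forms between the amide carbon and the inner oxygen of the hydroperoxide group. C9-C8 breaks and C2-O3 breaks, and C2-C8 rises to a double bond. At the saddle point, C2, C8, C9 and O3 form a ring of four atoms. Two molecules result: an allene, with C8 between two double bonds, and a peroxy acid, in which C9 now bears O3 beside the amino group and the carbonyl oxygen.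

The geometries come from B3LYP-D3(BJ)/def2-SVP; the barriers, electronic energies in the gas phase, count from the minimum at the reactant end of the path. -0.2 kcal/mol: by so much this step's barrier moves from B3LYP/def2-SVP, 80.1 kcal/mol, to B3LYP-D3(BJ)/def2-SVP, 79.9 kcal/mol. The class's own record, 343 steps computed alike: a median move of -0.1 kcal/mol, eight of ten from -0.8 kcal/mol to +0.4 kcal/mol: this step lies inside that span. The class's median move is small, -0.1 kcal/mol, so it is the allowance that counts; the barrier at B3LYP-D3(BJ)/def2-SVP of a next step computed alike is estimated by its barrier at B3LYP/def2-SVP with the class's median added, give or take 0.7 kcal/mol: the sum lay that near in eight of ten or more of the steps counted. If nothing is added, this step's barrier at B3LYP/def2-SVP is 0.2 kcal/mol off the one at B3LYP-D3(BJ)/def2-SVP; adding the median gives 80.0 kcal/mol and leaves 0.1 kcal/mol: within the allowance. This step is one of the 343 steps counted.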